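`Clc1cccc(/[CH:4]=[CH:7]\[CH2:2][N:6]=[N+:5]=[N-:3])c1`

Look with me at the left-hand structure. C4 carries a benzene ring with a chlorine atom on it, and C4 is double-bonded to C7. C7 is joined to C2, a methylene carbon. C2 carries the azide chain through N6, and that chain runs on through N5 to the terminal N3. What becomes of all this? You can read it from the step as drawn: `Clc1cccc(/[CH:4]=[CH:7]\[CH2:2][N:6]=[N+:5]=[N-:3])c1>>Clc1cccc([C@@H:4]([N:3]=[N+:5]=[N-:6])[CH:7]=[CH2:2])c1`.

The step drawn here, read from left to right, is a [3,3]-sigmatropic shift of an allylic azide (Winstein rearrangement).

What must change? N3-C4 forms, and N6-C2 breaks. C2-C7 rises to a double bond, and C7-C4 drops to a single bond. So the azide chain ends up on C4, and C2 becomes a terminal methylene. Two questions are open for you now: how high is the barrier, and how far does that number differ from level to level?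

The saddle point and the minima on both sides were optimised at B3LYP-D3(BJ)/def2-SVP, and every other level is a single point on those geometries. The setting, unless another is named: electronic energy, B3LYP-D3(BJ)/def2-SVP, the gas phase, with a barrier measured from the reactant at its lowest located minimum.

Take the shifts one at a time, and start with the two levels whose names open like the geometry's own. With B3LYP-D3(BJ)/def2-SVP as the reference, B3LYP/def2-SVP//B3LYP-D3(BJ)/def2-SVP gives a barrier, counted from the reactant at its lowest located minimum, that is 2.7 kcal/mol higher, in electronic energy in the gas phase. With B3LYP-D3(BJ)/def2-SVP as the reference, B3LYP/6-31G(d)//B3LYP-D3(BJ)/def2-SVP moves the barrier, counted from the reactant at its lowest located minimum, by no more than 0.7 kcal/mol, in electronic energy in the gas phase: the two values count as about the same.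

Now turn to a new name, which comes with two basis sets. With B3LYP-D3(BJ)/def2-SVP as the reference, M06-2X/6-31G(d)//B3LYP-D3(BJ)/def2-SVP gives a barrier, counted from the reactant at its lowest located minimum, that is 2.0 kcal/mol higher, in electronic energy in the gas phase. With B3LYP-D3(BJ)/def2-SVP as the reference, M06-2X/6-311+G(d,p)//B3LYP-D3(BJ)/def2-SVP gives a barrier, counted from the reactant at its lowest located minimum, that is 2.3 kcal/mol higher, in electronic energy in the gas phase.

One name remains on your list. With B3LYP-D3(BJ)/def2-SVP as the reference, ωB97X-D/6-311+G(d,p)//B3LYP-D3(BJ)/def2-SVP gives a barrier, counted from the reactant at its lowest located minimum, that is 3.5 kcal/mol higher, in electronic energy in the gas phase.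

And the barriers themselves, in the same order? The calculation starts you with a 26.5 kcal/mol barrier above the reactant at its lowest located minimum, in electronic energy at B3LYP-D3(BJ)/def2-SVP in the gas phase. Next comes a 29.2 kcal/mol barrier above the reactant at its lowest located minimum, in electronic energy at B3LYP/def2-SVP//B3LYP-D3(BJ)/def2-SVP in the gas phase. After that you have a 25.8 kcal/mol barrier above the reactant at its lowest located minimum, in electronic energy at B3LYP/6-31G(d)//B3LYP-D3(BJ)/def2-SVP in the gas phase. The following single point yields a 28.5 kcal/mol barrier above the reactant at its lowest located minimum, in electronic energy at M06-2X/6-31G(d)//B3LYP-D3(BJ)/def2-SVP in the gas phase. Its partner gives a 28.8 kcal/mol barrier above the reactant at its lowest located minimum, in electronic energy at M06-2X/6-311+G(d,p)//B3LYP-D3(BJ)/def2-SVP in the gas phase. The final single point gives a 30.0 kcal/mol barrier above the reactant at its lowest located minimum, in electronic energy at ωB97X-D/6-311+G(d,p)//B3LYP-D3(BJ)/def2-SVP in the gas phase.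

What separates the two ends of the path, `[N-]=[N+]=NC/C=C\c1cccc(Cl)c1` and `C=C[C@H](N=[N+]=[N-])c1cccc(Cl)c1`? Keep the same order of levels. The calculation opens with a reaction energy of 2.7 kcal/mol between the reactant and the product, each at its lowest located minimum, in electronic energy at B3LYP-D3(BJ)/def2-SVP in the gas phase. Next comes a reaction energy of 2.8 kcal/mol between the reactant and the product, each at its lowest located minimum, in electronic energy at B3LYP/def2-SVP//B3LYP-D3(BJ)/def2-SVP in the gas phase. After that you have a reaction energy of 3.0 kcal/mol between the reactant and the product, each at its lowest located minimum, in electronic energy at B3LYP/6-31G(d)//B3LYP-D3(BJ)/def2-SVP in the gas phase. The following single point yields a reaction energy of 1.5 kcal/mol between the reactant and the product, each at its lowest located minimum, in electronic energy at M06-2X/6-31G(d)//B3LYP-D3(BJ)/def2-SVP in the gas phase. Its partner gives a reaction energy of 0.8 kcal/mol between the reactant and the product, each at its lowest located minimum, in electronic energy at M06-2X/6-311+G(d,p)//B3LYP-D3(BJ)/def2-SVP in the gas phase. The final single point gives a reaction energy of 1.3 kcal/mol between the reactant and the product, each at its lowest located minimum, in electronic energy at ωB97X-D/6-311+G(d,p)//B3LYP-D3(BJ)/def2-SVP in the gas phase.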